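`CC1(C)N=[CH:3][CH:7]1[CH:9]=[O:8]>>CC1(C)N=[CH:3][O:8][CH:9]=[CH:7]1` Read off the drawing, two bonds trade places: C3-O8 forms and C3-C7 breaks. The starting material is a four-membered ring holding an imine, with two methyl groups on one ring carbon and an aldehyde group hanging from the next. The product is a six-membered ring in which the aldehyde oxygen and its carbon have been taken up between the two former ring neighbours. C9-C7 rises to a double bond and C9-O8 drops to a single bond.

Bond by bond, the Wiberg order (IAO basis, at B3LYP-D3(BJ)/def2-SVP) at the reactant end of the path, then at the transition state, then at the product end: C3-O8 0.01, 0.26, 1.02; C3-C7 1.01, 0.30, 0.01; C9-C7 0.99, 1.38, 1.87; C9-O8 1.92, 1.47, 1.01.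

C3-C7 is the ring bond between the imine carbon and the carbon that carries the aldehyde, and C3-O8 is the new link from that imine carbon to the aldehyde oxygen; at the transition state C3-C7, which breaks, has gone through 71% of its change in bond order, the most among the bonds that form or break, and C3-O8, which forms, through 25%, the least.

In e, and once more in the order reactant end of the path, transition state, product end, the labelled atoms bear these IAO charges, at B3LYP-D3(BJ)/def2-SVP: C3 0.04, 0.20, 0.20; C7 -0.21, -0.34, -0.21; C9 0.26, 0.18, 0.04; O8 -0.37, -0.50, -0.31.

C7 is the ring carbon next to the aldehyde group and O8 is the oxygen of that group, with C9 sitting between them; at the transition state C7 is more negative than at the reactant end of the path, by 0.13 e, and than at the product end, by 0.13 e; at the transition state O8 is more negative than at the reactant end of the path, by 0.13 e, and than at the product end, by 0.19 e. For the same two ends of the three-atom unit, the two largest shifts toward negative charge among the labelled atoms on the way to the transition state are C7's and O8's: 0.13 e and 0.13 e. C3 is the imine carbon, double-bonded to the ring nitrogen and bearing one hydrogen, and among the labelled atoms C3 has become more positive by 0.16 e on the way to the transition state, more than any other.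

Reactant end of the path, transition state, product end: in that order, the sum of the Wiberg orders of the changing bonds that end at one atom: C7 (C3-C7 and C9-C7): 2.00, 1.68, 1.88, the transition state's the lowest of the three; O8 (C3-O8 and C9-O8): 1.93, 1.73, 2.03, the transition state's the lowest of the three; C3 (C3-O8 and C3-C7): 1.02, 0.56, 1.03, the transition state's the lowest of the three.

Where a labelled atom with two or more changing bonds is more negative at the transition state than at either end of the path, the sum of these bonds' orders is lowest at the transition state, by 0.10 or more against both ends, in 95 of every 100 such atoms in the steps computed for this set as this one was, neither lowest nor highest by that much in 5, and highest in 0; C7 belongs to the 95 with the lowest sum at the transition state; O8 belongs to the 95 with the lowest sum at the transition state.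

For this swap of partners at the imine carbon C3, passing through a ring of four reacting atoms at the transition state, the calculation gives a barrier in electronic energy above the minimum at the reactant end of the path at ωB97M-V/def2-TZVP//B3LYP-D3(BJ)/def2-SVP in the gas phase that comes to 59.0 kcal/mol.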